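Every bond stays in place on both sides of this step, and start and end share this drawing: `c12c([n:8][n:9]([c:3]1[n:7]c(n2Cc1ccccc1)CC)-[c:2]1[c:6](cc(C(C)C)c[cH:5]1)[Br:4])C`. My eye goes to N9-C2, the single bond from the fused pair of five-membered rings to the aryl ring. What happens here is a rotation about the bond between two aromatic rings, by way of the flat form. I need a source before I start. Behind both geometries and energies stands OrbMol v2, a neural network potential. I name the neighbours first. Around N9-C2, N8 is bare, C3 belongs to a fused ring, C5 bears a hydrogen and C6 bears a bromine. At the top of the barrier C3 faces C5 and N8 faces C6.

The forecaster saw only the drawing and the motion, and started from the aryl ring, which offered a single real ortho group, the bromine, against a mere hydrogen on the other side. The exterior angles of the five-membered rings splayed the neighbours away from the bond, and the bare nitrogen N8 carried nothing, which made this a mild setting for such a turn. The methyl, benzyl, ethyl and isopropyl groups seemed too remote to count. At the top of the barrier the forecaster saw the main penalty in the bromine pressed against N8, its electron cloud repelling the nitrogen lone pair, while H5 leaned towards N7 in a weakly attractive contact. Recovered conjugation and splaying of the angles at N9 and C2 promised to keep the barrier modest. The forecaster therefore pictured a clearly twisted minimum, with the bromine out of the plane, yet short of perpendicular, since conjugation and the small hydrogen side favoured partial flattening.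

Now I read the calculation. The potential was fitted to ωB97M-V/def2-TZVPD. I start with the geometry. The angle between the two ring planes moves from about 65° through 0° at the top of the barrier to about 50°. For the twist at the start the guess was 52°, about 13° too narrow. Next I check the bond itself. N9-C2 keeps the value 1.41 Å from start to end. The angle N9-C2-C6 is 122° in the starting form, 126° at the top of the barrier and 123° in the final form. The dihedral angle C3-N9-C2-C6 is 180° at the top of the barrier. Then I look at both edges of the passage. At the top of the barrier, where C3 meets C5, N7···H5 is down to 2.23 Å. At the top of the barrier, where N8 meets C6, N8···Br4 is down to 3.00 Å. I turn to the energies. The zero is the starting minimum, in gas-phase electronic energy, where nothing else is named. I find a saddle point 2.8 kcal/mol above the start in electronic energy. The path started from one starting conformer. The guess of 4.0 kcal/mol for the barrier in electronic energy was 1.2 kcal/mol too high. I also get 4.1 kcal/mol as the free energy of activation at 298 K (low modes after Grimme). Last, I compare the two ends. The end minus the start is 0.1 kcal/mol in electronic energy, too little to call one the lower. In free energy at 298 K the end lies at 0.4 kcal/mol against the start. A second flat form, C3 beside C6, was left out.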